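Student: How far does the barrier of this sulfur rearrangement differ from one level of theory to another?

Tutor: Begin with the structures as drawn. In `c1cc([C:7]([S:6][CH2:4][CH:9]=[CH2:5])=[CH2:3])ccn1` the sulfur atom S6 joins two fragments. On one side stands C7, which carries a pyridyl ring and is doubly bonded to the methylene end C3. On the other side stands an allyl group, with C4 bonded to S6, C9 in the middle and the methylene end C5. The product is `c1cc([C:7](=[S:6])[CH2:3][CH2:5][CH:9]=[CH2:4])ccn1`. Reading the two side by side tells which bonds change. C3-C5 forms and S6-C4 breaks. C7-S6 rises to a double bond, and so does C4-C9. C3-C7 drops to a single bond, as does C9-C5. The pyridyl ring stays on C7 throughout and takes no part in the bond changes as drawn. At the saddle point the reacting atoms form a ring of six atoms, in a boat shape.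

Before any number, a word on conventions: energies are given in electronic energy at B3LYP-D3(BJ)/def2-SVP in the gas phase, unless something else is named, and a barrier is counted from the reactant at its lowest located minimum. The saddle point and the minima on both sides were optimised there, and each of the other levels is a single point on those geometries.

What does leaving the geometry's own level do to the barrier of this step? Take the levels one after another. For the first of them, in electronic energy in the gas phase, the change from B3LYP-D3(BJ)/def2-SVP to M06-2X/6-31G(d)//B3LYP-D3(BJ)/def2-SVP raises the barrier, counted from the reactant at its lowest located minimum, by 4.3 kcal/mol. For the second, in electronic energy in the gas phase, the change from B3LYP-D3(BJ)/def2-SVP to PBE0-D3(BJ)/def2-SVP//B3LYP-D3(BJ)/def2-SVP raises the barrier, counted from the reactant at its lowest located minimum, by 2.0 kcal/mol. For the third, in electronic energy in the gas phase, the change from B3LYP-D3(BJ)/def2-SVP to PBE0-D3(BJ)/def2-TZVP//B3LYP-D3(BJ)/def2-SVP raises the barrier, counted from the reactant at its lowest located minimum, by 3.1 kcal/mol.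

How high, then, is the barrier at each level? In the same order of levels, the barrier in electronic energy above the reactant at its lowest located minimum in the gas phase, always with the saddle point and the minima on both sides as optimised at B3LYP-D3(BJ)/def2-SVP, comes to 24.3 kcal/mol at B3LYP-D3(BJ)/def2-SVP, 28.6 kcal/mol at M06-2X/6-31G(d), 26.3 kcal/mol at PBE0-D3(BJ)/def2-SVP and 27.4 kcal/mol at PBE0-D3(BJ)/def2-TZVP.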